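Groups at the reacting atoms, as drawn in `N#Cc1cccc([C:7]#[N+:6][N-:5][CH:8]=[CH2:4])c1>>N#Cc1cccc([C:7]2=[N:6][N:5]=[CH:8][CH2:4]2)c1`: C7 carries the aryl ring, a benzene ring with a cyano group meta to C7, and N5 carries the vinyl group, C8 and C4, with one hydrogen on C8 and two on C4.

The step drawn here, read from left to right, is a 1,5-electrocyclisation of an N-vinyl nitrile imine.

Reading along the chain of the reactant: C7 is triple-bonded to N6, N6 is singly bonded to N5, N5 is singly bonded to C8, and C8 is double-bonded to C4. N6 bears the formal plus charge and N5 the formal minus charge, so the molecule as a whole is neutral. C7 has two neighbours as drawn, the aryl carbon and N6, and C4 is the terminal atom of the vinyl group. The chain C7, N6, N5, C8, C4 has five atoms, and its two ends are the atoms that bond.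

Now the changes. C7-C4 forms, and it is the one new bond between atoms that were unbonded. C8-C4 drops to a single bond. N5-C8 rises to a double bond. C7-N6 is a triple bond in the reactant and a double bond in the product. N5-N6 is drawn single on both sides. Each atom of the chain keeps its hydrogens, and the aryl ring and its cyano group are drawn the same on both sides.

What is new in the product, `N#Cc1cccc([C:7]2=[N:6][N:5]=[CH:8][CH2:4]2)c1`, is a five-membered ring closed by C7-C4, drawn with no formal charges. C7 now bears the aryl ring, N6 and C4, and C4 is a ring methylene bonded to C7 and C8.

Gas phase, electronic energies, barriers from the reactant at its lowest located minimum; the geometries come from B3LYP-D3(BJ)/def2-SVP. This step's barrier is 17.6 kcal/mol at B3LYP-D3(BJ)/def2-SVP and 13.1 kcal/mol at ωB97M-V/def2-TZVP: it moves by -4.5 kcal/mol. That move has a median of -3.2 kcal/mol in its class (52 steps computed alike) and runs from -4.3 kcal/mol to -2.9 kcal/mol in eight of ten: this step lies under the lower end of that span. The barrier at B3LYP-D3(BJ)/def2-SVP with the class's median added came within 1.1 kcal/mol of the barrier at ωB97M-V/def2-TZVP in eight of ten or more of these steps: allow for as much on a next step of the class. This step's own sum, 14.4 kcal/mol, misses its barrier at ωB97M-V/def2-TZVP by 1.3 kcal/mol: more than the allowance; taken as it is, the barrier at B3LYP-D3(BJ)/def2-SVP misses that at ωB97M-V/def2-TZVP by 4.5 kcal/mol; this step is one of the 52 steps counted.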